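In `C=[CH:6][N:2](N)C[C:1](O)=[CH2:5]>>C=[CH:6][CH2:5][C:1]1(O)C[N:2]1N`, C6-C5 and N2-C1 must form and N2-C6 must break. A carbon-carbon bond forms, a carbon-nitrogen bond forms, a carbon-nitrogen bond breaks and a carbon-carbon double bond becomes a single bond: this pattern the step shares with the other members of its class, steps that start from one molecule, all from two public data sets, all recomputed alike. Of a structure only the changing bonds, and which of them have an atom in common, decide on membership; 10 non-hydrogen atoms is the largest member's size. The reactant is one open-chain molecule, a hydrazine whose nitrogen N2 carries three substituents: an amino group, a vinyl group attached through C6, and a methylene bridge to C1. C1 is an enol carbon: it bears a hydroxy group and the bridge, and its double bond runs to the terminal methylene carbon C5. The vinyl group has its own double bond, from C6 to an unlabelled terminal carbon. In the reactant N2 and C1 stand two bonds apart, across the bridge, while C6 and C5 stand four bonds apart, by way of N2, the bridge and C1. The vinyl group passes from N2 to C5, and C1-C5 drops to a single bond. At the saddle point the reacting atoms C6, C5, C1 and N2 form a ring of four atoms. New in the product is a three-membered aziridine ring built from C1, N2 and the bridge carbon; C1 now bears the hydroxy group and an allyl chain through C5, and N2 bears the amino group as its one substituent outside the ring. Barriers from the minimum at the reactant end of the path, in electronic energy, in the gas phase, on geometries optimised at B3LYP-D3(BJ)/def2-SVP. This step's barrier is 83.1 kcal/mol at B3LYP/def2-SVP and 82.3 kcal/mol at B3LYP-D3(BJ)/def2-SVP: it moves by -0.8 kcal/mol. The 182 steps of its class computed alike show -0.7 kcal/mol in the median for that change, eight of ten between -1.8 kcal/mol and +0.2 kcal/mol: this step lies inside that span. Here the allowance outweighs the class's median move, -0.7 kcal/mol; take the barrier at B3LYP/def2-SVP of a next step computed alike and add the median of its class; the barrier at B3LYP-D3(BJ)/def2-SVP should lie within 1.1 kcal/mol of that: eight of ten or more of the counted steps lay inside. This step's own barriers, 83.1 kcal/mol at B3LYP/def2-SVP and 82.3 kcal/mol at B3LYP-D3(BJ)/def2-SVP, differ by 0.8 kcal/mol; once the median is added the distance is 0.1 kcal/mol (the sum: 82.4 kcal/mol): within the allowance. This step is itself among the 182 steps counted.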